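Which bonds change in `CC(=O)[N-:9][N+:3](C)=[CH2:8].CO/[CH:5]=[CH:7]/C>>CO[C@@H:5]1[CH2:8][N:3](C)[N:9](C(C)=O)[C@H:7]1C`, how high is the barrier of this step in two calculations on one set of geometries, and what is to be allowed for on a next step of its class?

In `CC(=O)[N-:9][N+:3](C)=[CH2:8]` an acetyl group sits on N9, the atom with the formal negative charge, and a methyl group sits on N3, the atom with the formal positive charge, while C8 is a methylene end bearing two hydrogens. In `CO/[CH:5]=[CH:7]/C` a methoxy group sits on C5 through its oxygen and a methyl group sits on C7; each of these two carbons also bears one hydrogen, and the two groups stand trans across the double bond as drawn.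

The step drawn here, read from left to right, is a 1,3-dipolar cycloaddition of an azomethine imine to an alkene.

The azomethine imine supplies three atoms in a row, C8, N3 and N9, with C8 doubly bonded to N3 and N3 singly bonded to N9. The ends of this chain are C8 and N9. The alkene supplies two atoms, C5 and C7, joined by a double bond. Two bonds form: C8-C5 is a new bond between the methylene end and the methoxy-bearing carbon, and N9-C7 is a new bond between the acetyl-bearing nitrogen and the methyl-bearing carbon. C8-N3 drops to a single bond, and C5-C7 drops to a single bond.

What is new in `CO[C@@H:5]1[CH2:8][N:3](C)[N:9](C(C)=O)[C@H:7]1C` is a five-membered ring of three carbons and two nitrogens, and the molecule carries no formal charges. C8 is now a ring methylene, N3 bears its methyl group and N9 its acetyl group as neutral ring nitrogens, and C5 and C7, each with its group and one hydrogen, are stereocentres as drawn.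

Geometries from B3LYP-D3(BJ)/def2-SVP; on them electronic energies in the gas phase, barriers from the separated molecules.

This step's barrier reads 16.4 kcal/mol at M06-2X/def2-TZVP and 15.7 kcal/mol at ωB97M-V/def2-TZVP, a move by -0.7 kcal/mol.

Of its class 95 steps are computed alike: for them that move has a median of -0.2 kcal/mol, and eight of ten lie between -0.7 kcal/mol and +0.1 kcal/mol: this step lies at the lower edge of that span.

A small median move, -0.2 kcal/mol: on a next step of this class computed alike allow for 0.5 kcal/mol around the barrier at M06-2X/def2-TZVP with the median added: so near the sum came to the barrier at ωB97M-V/def2-TZVP in eight of ten or more of these steps.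

Held against this step: the sum, 16.2 kcal/mol, lies 0.5 kcal/mol from the barrier at ωB97M-V/def2-TZVP, 15.7 kcal/mol: inside the allowance.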